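Which bonds have to be made and broken in `Cl[C:9]([CH:2]=[CH2:7])=[CH2:3].O=C(C(F)(F)F)[CH:6]=[CH2:8]>>O=C(C(F)(F)F)[C@@H:6]1[CH2:7][CH:2]=[C:9](Cl)[CH2:3][CH2:8]1`, and how high is the barrier of this step?

The step drawn here, read from left to right, is a Diels-Alder reaction.

Two bonds have to be made: C7-C6 and C3-C8 are the new bonds. Nothing breaks outright in the drawing. Three drawn double bonds change instead: C7-C2, C9-C3 and C6-C8 each drop to a single bond, and C2-C9, a single bond in the diene, rises to a double bond.

Now the two molecules as drawn. The diene is `Cl[C:9]([CH:2]=[CH2:7])=[CH2:3]`. Its four carbons run in a chain, C3, C9, C2, C7, with double bonds at C9-C3 and C7-C2, joined by the single bond C2-C9. C3 and C7 are the two methylene ends of that chain, and they are the carbons that take up the new bonds. C9 bears the chlorine, and C2 bears one hydrogen. The partner is `O=C(C(F)(F)F)[CH:6]=[CH2:8]`, a ketone with one vinyl group and one trifluoromethyl group on the carbonyl carbon. Its carbon-carbon double bond is C6-C8: C8 is a methylene end, and C6 bears one hydrogen and the carbonyl carbon. The labels give the pairing: C7 joins C6, and C3 joins C8.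

In the transition state of this step the reacting atoms C7, C2, C9, C3, C8 and C6 form a ring of six atoms, and its shape is endo, with the ketone's carbonyl group s-cis to the C6-C8 double bond.

The product has a new six-membered carbon ring, closed by C7-C6 and C3-C8, with its one double bond at C2-C9. C9 still bears the chlorine, and C6 is a stereocentre bearing hydrogen and the trifluoroacetyl group.

Gas phase, electronic energies, barriers from the separated molecules; the geometries come from B3LYP-D3(BJ)/def2-SVP. Between B3LYP-D3(BJ)/def2-SVP and B3LYP-D3(BJ)/def2-TZVP this step's barrier moves by +3.8 kcal/mol: from 5.1 kcal/mol to 8.9 kcal/mol. Eight of ten of the 3,831 steps of its class computed alike show a move between +3.3 kcal/mol and +5.1 kcal/mol, with a median of +4.1 kcal/mol: this step lies inside that span. Add the class's median to a barrier at B3LYP-D3(BJ)/def2-SVP: in eight of ten or more of these steps the sum lay within 1.0 kcal/mol of the barrier at B3LYP-D3(BJ)/def2-TZVP; on a next step of the class allow for as much. For this step too the sum came within the allowance: 9.2 kcal/mol, 0.3 kcal/mol from its barrier at B3LYP-D3(BJ)/def2-TZVP.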